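The ring in which the bonds change has six atoms, and its members, apart from the hydrogen that moves, can be picked out by their labels in the reaction as drawn: `c1cc([CH2:7][CH2:3][O:1][CH:2]=[O:8])ccn1>>[OH:8][CH:2]=[O:1].c1cc([CH:7]=[CH2:3])ccn1`. The step drawn here, read from left to right, is an ester pyrolysis (syn elimination of an acid from a carboxylic or carbonic ester). The left side is one molecule, a formate ester. Its carbonyl carbon C2 carries a hydrogen and a double bond to O8, and its single bond to O1 leads into a two-carbon chain, C3 and then C7, that ends on a pyridine ring. The chain is attached at the ring carbon opposite the ring nitrogen. The right side is two molecules: formic acid, and a pyridine with a vinyl group at that same ring position. Both chain carbons are methylene carbons on the ester side; C3 bears the ester oxygen O1, and C7 bears the pyridine ring. The hydrogen H7 starts on C7 and ends on O8, the carbonyl oxygen of the ester. One new bond appears, H7-O8, and two are gone, H7-C7 and C3-O1. C7-C3 rises to a double bond, the one in the vinyl group. O1-C2 rises to a double bond, and C2-O8 drops to a single bond. The two oxygens trade roles: O1 is the carbonyl oxygen of formic acid, and O8 is its hydroxyl oxygen. A reaction energy here is the product side's energy less the reactant side's, taken between the separate, relaxed molecules of the two sides; the level is B3LYP-D3(BJ)/def2-SVP in the gas phase, for geometries and harmonic frequencies too; in this class one molecule becomes two; 298.15 K, every species an ideal gas at 1 atm. In electronic energy the reaction energy is 17.7 kcal/mol, in free energy 3.1 kcal/mol: this step's correction comes to -14.6 kcal/mol. -12.0 kcal/mol is the entropy term by itself: splitting one molecule into two trades vibration for translation and rotation; beside the entropy term stands -2.6 kcal/mol of zero-point energy and thermal enthalpy. Across all classes, over 8,144 computed steps in which one molecule becomes two (none larger than 24 non-hydrogen atoms), the corrections centre on a median of -15.1 kcal/mol, with four in five between -17.1 kcal/mol and -13.3 kcal/mol; without a class to go by, the estimate is the electronic reaction energy less 15.1 kcal/mol, give or take 2.0 kcal/mol. That margin comes from the steps counted, most of which lose a small molecule, and does not hold for every class: many steps that split a molecule take off about 18 kcal/mol. For the 226 steps counted in this class alone the correction has a median of -14.9 kcal/mol and spans -15.9 kcal/mol to -14.0 kcal/mol in four cases of five; the step told here stands inside that range. Knowing the class sharpens the estimate: take 14.9 kcal/mol off the electronic reaction energy of a further step to reach the one in free energy, margin 1.0 kcal/mol (how far that range reaches from its median); the two margins come from how far the corrections scatter; the error of the level itself is in neither. Here the rule by the count of molecules yields 2.6 kcal/mol and the calculation 3.1 kcal/mol: a gap of 0.5 kcal/mol, inside that rule's margin of 2.0 kcal/mol. By the class's median, 17.7 kcal/mol less 14.9 kcal/mol, the estimate for this step is 2.8 kcal/mol: a gap of 0.3 kcal/mol to the computed 3.1 kcal/mol, inside the class's margin of 1.0 kcal/mol; the nearer estimate is the class's.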